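Start with the bonds that have to be made and broken in `CS[C:9](=[S:1])[O:2][CH2:6]/[CH:8]=[CH:5]/c1ccncc1>>CS[C:9]([S:1][C@H:5](c1ccncc1)[CH:8]=[CH2:6])=[O:2]`: S1-C5 is the new bond, and O2-C6 is lost. What else has to change? Read the drawn structures and you see that C9-O2 rises to a double bond while S1-C9 drops to a single bond. Along the three-carbon chain, C6-C8 rises to a double bond and C8-C5 drops to a single bond. In the reactant, O2 links C9 to the methylene carbon C6, and C5 is the alkene carbon that bears the nitrogen-containing ring. In the product, that same carbon C5 carries S1. As drawn, from left to right, this step is a [3,3] rearrangement of an O-allylic thiono compound to the S-allylic thiolo compound, drawn as one step. At the transition state the reacting atoms form a ring of six atoms, in the boat form.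

Now for the questions. How high is the saddle point between these two structures? Which number do you call the barrier, when one saddle point can be quoted in several kinds of energy? And from which point do you count?

Let us fix a convention: energies are given in electronic energy at ωB97M-V/def2-TZVP//B3LYP-D3(BJ)/def2-SVP in the gas phase and a barrier is counted from the reactant at its lowest located minimum, unless something else is named. For this saddle point the calculation finds a barrier of 30.9 kcal/mol in electronic energy above the reactant at its lowest located minimum at ωB97M-V/def2-TZVP//B3LYP-D3(BJ)/def2-SVP in the gas phase. That is your starting number, and you can now walk through the other kinds of energy one at a time.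

What comes next? Zero-point energy is the vibrational energy that a molecule retains even at the bottom of its potential well. With that term the step has a barrier of 29.1 kcal/mol in electronic energy with zero-point energy above the reactant at its lowest located minimum at ωB97M-V/def2-TZVP//B3LYP-D3(BJ)/def2-SVP in the gas phase. The barrier, counted from the reactant at its lowest located minimum, falls by 1.8 kcal/mol when electronic energy with zero-point energy takes the place of electronic energy at B3LYP-D3(BJ)/def2-SVP in the gas phase.

Pass on to enthalpy, and you meet a barrier of 28.9 kcal/mol in enthalpy above the reactant at its lowest located minimum at ωB97M-V/def2-TZVP//B3LYP-D3(BJ)/def2-SVP in the gas phase. The barrier, counted from the reactant at its lowest located minimum, falls by 2.0 kcal/mol when enthalpy takes the place of electronic energy at B3LYP-D3(BJ)/def2-SVP in the gas phase.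

What about free energy? Here the step has a barrier of 30.4 kcal/mol in free energy (harmonic, 1 atm) above the reactant at its lowest located minimum at ωB97M-V/def2-TZVP//B3LYP-D3(BJ)/def2-SVP in the gas phase. The barrier, counted from the reactant at its lowest located minimum, moves by 0.5 kcal/mol when free energy (harmonic, 1 atm) takes the place of electronic energy at B3LYP-D3(BJ)/def2-SVP in the gas phase: the two values count as about the same.

Now take up the treatment of the low modes. The calculation arrives at a barrier of 29.9 kcal/mol in free energy (low modes after Grimme, 1 atm) above the reactant at its lowest located minimum at ωB97M-V/def2-TZVP//B3LYP-D3(BJ)/def2-SVP in the gas phase. The barrier, counted from the reactant at its lowest located minimum, moves by 1.0 kcal/mol when free energy (low modes after Grimme, 1 atm) takes the place of electronic energy at B3LYP-D3(BJ)/def2-SVP in the gas phase: the two values count as about the same.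

Which standard state do you name? With the harmonic treatment you can quote a barrier of 30.4 kcal/mol in free energy (harmonic, 1 M) above the reactant at its lowest located minimum at ωB97M-V/def2-TZVP//B3LYP-D3(BJ)/def2-SVP in the gas phase. With the low-mode treatment you can quote a barrier of 29.9 kcal/mol in free energy (low modes after Grimme, 1 M) above the reactant at its lowest located minimum at ωB97M-V/def2-TZVP//B3LYP-D3(BJ)/def2-SVP in the gas phase.

From where is the count made? So far every barrier has been counted from the same reactant minimum. The minimum at the reactant end of the path is a starting point of its own, and from there the calculation has a barrier of 30.9 kcal/mol in electronic energy above the minimum at the reactant end of the path at ωB97M-V/def2-TZVP//B3LYP-D3(BJ)/def2-SVP in the gas phase.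

And where does the step lead? It ends at `C=C[C@H](SC(=O)SC)c1ccncc1`. The step has a reaction energy that comes to -4.1 kcal/mol in electronic energy between the minima at the two ends of the path at B3LYP-D3(BJ)/def2-SVP in the gas phase. It also has a reaction energy that comes to -6.5 kcal/mol in electronic energy between the minima at the two ends of the path at ωB97M-V/def2-TZVP//B3LYP-D3(BJ)/def2-SVP in the gas phase.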